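`COC(=O)[C:9]1=[CH:7][C@H:3]2CC[C@@H:4]1[C:8]2=[O:6]`

C8, the carbonyl carbon, is bonded to C3 and C4; the methyl ester group sits on C9, which is bonded to C4; and C7, bonded to C3, carries one hydrogen and a double bond to C9, as the reaction shows: `COC(=O)[C:9]1=[CH:7][C@H:3]2CC[C@@H:4]1[C:8]2=[O:6]>>COC(=O)[C:9]1=[CH:4]CC[CH:3]=[CH:7]1.[C-:8]#[O+:6]`. The step drawn here, read from left to right, is a cheletropic loss of carbon monoxide from a cyclic ketone to a diene. The reactant, `COC(=O)[C:9]1=[CH:7][C@H:3]2CC[C@@H:4]1[C:8]2=[O:6]`, is a bicyclic ketone. C8 holds O6 by a double bond and is a one-carbon bridge across a six-membered ring of C3, C7, C9, C4 and two methylene groups. C3 and C4 each carry one hydrogen, and both are stereocentres as drawn. On the product side stand two molecules. One is carbon monoxide, `[C-:8]#[O+:6]`, in which C8 and O6 are joined by a triple bond, with a formal negative charge on C8 and a formal positive charge on O6. The other is `COC(=O)[C:9]1=[CH:4]CC[CH:3]=[CH:7]1`, a six-membered ring with no stereocentre, whose diene runs through C4, C9, C7 and C3. The two bonds that are gone are C3-C8 and C4-C8. No two atoms that were apart become bonded. Within the ring, C3-C7 rises to a double bond, C9-C4 rises to a double bond, and C7-C9 drops to a single bond. The energies are electronic, in the gas phase; the two levels differ in how the energy is computed, not in the structures: the geometries are those of B3LYP-D3(BJ)/def2-SVP; each reaction energy is taken between the separate, relaxed molecules of the two sides. This step's reaction energy is 9.5 kcal/mol at B3LYP-D3(BJ)/def2-SVP and 6.7 kcal/mol at ωB97M-V/def2-TZVP: the reaction energy shifts by -2.8 kcal/mol. Within the class, over 454 counted steps, the same change of level shifts the reaction energy by -4.6 kcal/mol in the median, by -6.5 kcal/mol to -3.4 kcal/mol in eight of ten; this step is among those counted and lies over that span. As to a further step of the class, the class's rule gives that step's reaction energy at ωB97M-V/def2-TZVP as the one at B3LYP-D3(BJ)/def2-SVP less 4.6 kcal/mol, give or take 1.9 kcal/mol (how far that span reaches from its median); that margin is on the change of level alone. On this step: 9.5 kcal/mol less 4.6 kcal/mol gives 4.9 kcal/mol, where ωB97M-V/def2-TZVP gives 6.7 kcal/mol; the difference, 1.8 kcal/mol, is inside the margin; since the margin is the span's longer side, a step beyond the end nearer the median can still lie inside it.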